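`O=[C:8]1[O:5][C@@H:7]2[CH:10]=[CH:6][C@@:4]1(Cl)[C:11](Br)=[CH:1]2`

I start with the drawing. C4 is a bridgehead. It carries the chlorine, the carbonyl carbon C8 and two ring carbons, C6 and C11. C11 sits next to it and carries the bromine. C7 is the other bridgehead, and it carries a hydrogen and the ring oxygen O5. C8 and O5 make up the one bridge from C4 to C7 that holds a heteroatom. C6 and C10 form a second bridge, joined by a double bond. C11 and C1 form the third, also joined by a double bond.

Now I write the step down: `O=[C:8]1[O:5][C@@H:7]2[CH:10]=[CH:6][C@@:4]1(Cl)[C:11](Br)=[CH:1]2>>O=[C:8]=[O:5].Cl[c:4]1[cH:6][cH:10][cH:7][cH:1][c:11]1Br`. Two bonds break, C4-C8 and C7-O5. C8 and O5 leave with the carbonyl oxygen as carbon dioxide. The carbons of the other two bridges stay behind with C4 and C7 as a ring, with chlorine and bromine on neighbouring carbons. The step drawn here, read from left to right, is a retro-Diels-Alder loss of carbon dioxide from the bicyclic adduct of a 2-pyrone and an alkyne.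

Two questions are open. How high is the saddle point between these two ends? And does that height stay one number when I change the kind of energy?

I fix the convention now: unless something else is named, an energy here is an electronic energy at ωB97M-V/def2-TZVP on geometries from B3LYP-D3(BJ)/def2-SVP in the gas phase, and a barrier is counted from the reactant at its lowest located minimum. My starting value for this step is a barrier in electronic energy above the reactant at its lowest located minimum at ωB97M-V/def2-TZVP//B3LYP-D3(BJ)/def2-SVP in the gas phase that comes to 18.2 kcal/mol.

I go through the kinds of energy in turn. With the zero-point term the step has a barrier in electronic energy with zero-point energy above the reactant at its lowest located minimum at ωB97M-V/def2-TZVP//B3LYP-D3(BJ)/def2-SVP in the gas phase that comes to 16.6 kcal/mol. Enthalpy is next, and here I write a barrier in enthalpy above the reactant at its lowest located minimum at ωB97M-V/def2-TZVP//B3LYP-D3(BJ)/def2-SVP in the gas phase that comes to 16.8 kcal/mol. Then comes free energy. The calculation arrives at a barrier in free energy (harmonic, 1 atm) above the reactant at its lowest located minimum at ωB97M-V/def2-TZVP//B3LYP-D3(BJ)/def2-SVP in the gas phase that comes to 16.4 kcal/mol.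

I turn to the low modes. For them I note a barrier in free energy (low modes after Grimme, 1 atm) above the reactant at its lowest located minimum at ωB97M-V/def2-TZVP//B3LYP-D3(BJ)/def2-SVP in the gas phase that comes to 16.4 kcal/mol.

One setting remains. A standard state is the reference condition at which each species is taken to be present when a free energy is quoted: for dissolved species that is a set concentration, for gases a set pressure. On the concentration scale I read a barrier in free energy (harmonic, 1 M) above the reactant at its lowest located minimum at ωB97M-V/def2-TZVP//B3LYP-D3(BJ)/def2-SVP in the gas phase that comes to 16.4 kcal/mol. With the low modes treated as well, the step carries a barrier in free energy (low modes after Grimme, 1 M) above the reactant at its lowest located minimum at ωB97M-V/def2-TZVP//B3LYP-D3(BJ)/def2-SVP in the gas phase that comes to 16.4 kcal/mol.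

Now I look at where the step leads. The path has a -52.2 kcal/mol reaction energy in electronic energy between the minima at the two ends of the path at ωB97M-V/def2-TZVP//B3LYP-D3(BJ)/def2-SVP in the gas phase. It also has a -57.5 kcal/mol reaction energy in electronic energy between the minima at the two ends of the path at B3LYP-D3(BJ)/def2-SVP in the gas phase.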